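How much does the barrier of this addition change when I swap the level of theory?

Let us start with what the drawing itself tells you: `N#CC[C:9]#[N+:8][S-:3].FC(F)(F)[N:4]=[CH2:6]>>N#CC[C:9]1=[N:8][S:3][N:4](C(F)(F)F)[CH2:6]1`. On the left, C9 carries a methylene group that bears a cyano group. From C9 the chain runs on through N8, with its formal positive charge, to S3, with its formal negative charge. In the partner, N4 carries the trifluoromethyl group and C6 is a plain methylene end. On the right, C9, N8, S3, N4 and C6 make up a five-membered ring, and the methylene group with its cyano group stands on C9 as before. Two bonds form: C9-C6 and S3-N4. C6-N4 drops to a single bond, and C9-N8, drawn triple on the left, is drawn double on the right.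

As drawn, from left to right, this step is a 1,3-dipolar cycloaddition of a nitrile sulfide to an imine. This way round is one of two ways in which these two partners could add; calculation alone does not settle which way such partners take in an experiment.

Now to your question. The saddle point and the minima on both sides were optimised at B3LYP-D3(BJ)/def2-SVP, and each other level here is a single point on those geometries. How high is the barrier at the geometry's own level, and how far from that number does each other level stand? Energies are given in electronic energy at B3LYP-D3(BJ)/def2-SVP in the gas phase and a barrier is counted from the separated molecules, unless something else is named. For this step the calculation finds a barrier that comes to 4.7 kcal/mol above the separated molecules, in electronic energy at B3LYP-D3(BJ)/def2-SVP in the gas phase. The step as a whole comes with a reaction energy that comes to -37.9 kcal/mol between the separate, relaxed molecules of the two sides, in electronic energy at B3LYP-D3(BJ)/def2-SVP in the gas phase.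

Take the functional and the basis set one at a time. What is left if the dispersion term is taken out? That single point shows a barrier that comes to 11.8 kcal/mol above the separated molecules, in electronic energy at B3LYP/def2-SVP//B3LYP-D3(BJ)/def2-SVP in the gas phase. Its counterpart for the whole step is a reaction energy that comes to -30.2 kcal/mol between the separate, relaxed molecules of the two sides, in electronic energy at B3LYP/def2-SVP//B3LYP-D3(BJ)/def2-SVP in the gas phase. At B3LYP-D3(BJ)/def2-SVP, in electronic energy, the D3(BJ) dispersion term lowers the barrier, counted from the separated molecules, by 7.1 kcal/mol.

Next, put the dispersion term back and change the basis set, which brings us to B3LYP-D3(BJ)/def2-TZVP. The calculation now has a barrier that comes to 7.2 kcal/mol above the separated molecules, in electronic energy at B3LYP-D3(BJ)/def2-TZVP//B3LYP-D3(BJ)/def2-SVP in the gas phase. For the whole step there is a reaction energy that comes to -35.9 kcal/mol between the separate, relaxed molecules of the two sides, in electronic energy at B3LYP-D3(BJ)/def2-TZVP//B3LYP-D3(BJ)/def2-SVP in the gas phase. In electronic energy in the gas phase, the change from B3LYP-D3(BJ)/def2-SVP to B3LYP-D3(BJ)/def2-TZVP//B3LYP-D3(BJ)/def2-SVP raises the barrier, counted from the separated molecules, by 2.5 kcal/mol.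

Two other functionals remain. The first of them, ωB97X-D/def2-SVP, keeps the basis set of the geometry's own level. What does it give? Its single point shows a barrier that comes to 9.3 kcal/mol above the separated molecules, in electronic energy at ωB97X-D/def2-SVP//B3LYP-D3(BJ)/def2-SVP in the gas phase. The whole step comes with a reaction energy that comes to -43.9 kcal/mol between the separate, relaxed molecules of the two sides, in electronic energy at ωB97X-D/def2-SVP//B3LYP-D3(BJ)/def2-SVP in the gas phase. In electronic energy in the gas phase, the change from B3LYP-D3(BJ)/def2-SVP to ωB97X-D/def2-SVP//B3LYP-D3(BJ)/def2-SVP raises the barrier, counted from the separated molecules, by 4.6 kcal/mol.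

The last of them uses the basis set we met a moment ago. Here the calculation has a barrier that comes to 9.7 kcal/mol above the separated molecules, in electronic energy at ωB97M-V/def2-TZVP//B3LYP-D3(BJ)/def2-SVP in the gas phase. For the whole step it has a reaction energy that comes to -46.9 kcal/mol between the separate, relaxed molecules of the two sides, in electronic energy at ωB97M-V/def2-TZVP//B3LYP-D3(BJ)/def2-SVP in the gas phase. In electronic energy in the gas phase, the change from B3LYP-D3(BJ)/def2-SVP to ωB97M-V/def2-TZVP//B3LYP-D3(BJ)/def2-SVP raises the barrier, counted from the separated molecules, by 5.0 kcal/mol.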